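In the diene `[CH2:6]=[CH:3][C:9](=[CH2:1])Br` the bromine sits on C9, an inner carbon that takes no new bond; its neighbours are the methylene end C1 and the carbon C3, which leads on to the other methylene end C6. In `C[N:8]=[O:7]` the nitrogen N8 carries a methyl group and is doubly bonded to O7. As drawn, C6-N8 forms and C1-O7 forms. C1-C9, C3-C6 and N8-O7 drop to single bonds, C3-C9 rises to a double bond, and the product `CN1CC=C(Br)CO1` is a ring of six atoms with the bromine on its remaining double bond. The whole change reads `Br[C:9]([CH:3]=[CH2:6])=[CH2:1].C[N:8]=[O:7]>>C[N:8]1[CH2:6][CH:3]=[C:9](Br)[CH2:1][O:7]1`.

The forecaster reasoned that the nitrogen-oxygen pi bond is weak and polarized, so that the barrier should lie under that of an all-carbon cycloaddition. It thought the bromine would perturb the diene only slightly. The forecaster expected a small cost from the lost conjugation of the diene and from the cis arrangement that the diene would need. For the reaction energy, the forecaster argued that turning two pi bonds into two sigma bonds should release much energy, and that the nitrogen-oxygen pi bond would have little stability to give up.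

A word on convention comes before any value: energies are given in electronic energy at ωB97M-V/def2-TZVP//B3LYP-D3(BJ)/def2-SVP in the gas phase, unless something else is named, and a barrier is counted from the separated molecules. For the endo saddle point, where the reacting atoms form a ring of six atoms, the calculation finds a 13.3 kcal/mol barrier in electronic energy above the separated molecules at ωB97M-V/def2-TZVP//B3LYP-D3(BJ)/def2-SVP in the gas phase. On the height of this climb, the blind forecast of 11.0 kcal/mol for the barrier in electronic energy above the separated molecules at ωB97M-V/def2-TZVP//B3LYP-D3(BJ)/def2-SVP in the gas phase lies 2.3 kcal/mol under the calculated value. Across the whole step stands a reaction energy of -36.3 kcal/mol in electronic energy between the separate, relaxed molecules of the two sides at ωB97M-V/def2-TZVP//B3LYP-D3(BJ)/def2-SVP in the gas phase. The blind forecast of -33.0 kcal/mol for the reaction energy in electronic energy between the separate, relaxed molecules of the two sides at ωB97M-V/def2-TZVP//B3LYP-D3(BJ)/def2-SVP in the gas phase lies 3.3 kcal/mol over the calculated value.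

The same saddle point can be quoted in other kinds of energy. Zero-point energy is the vibrational energy that a molecule keeps even in its ground vibrational state. Including it yields a 15.6 kcal/mol barrier in electronic energy with zero-point energy above the separated molecules at ωB97M-V/def2-TZVP//B3LYP-D3(BJ)/def2-SVP in the gas phase. The next kind is a 14.6 kcal/mol barrier in enthalpy above the separated molecules at ωB97M-V/def2-TZVP//B3LYP-D3(BJ)/def2-SVP in the gas phase. With the thermal terms complete, the computed value is a 28.3 kcal/mol barrier in free energy (harmonic, 1 atm) above the separated molecules at ωB97M-V/def2-TZVP//B3LYP-D3(BJ)/def2-SVP in the gas phase. A different treatment of the low modes leaves a 28.6 kcal/mol barrier in free energy (low modes after Grimme, 1 atm) above the separated molecules at ωB97M-V/def2-TZVP//B3LYP-D3(BJ)/def2-SVP in the gas phase. Changing the standard state as well brings a 26.7 kcal/mol barrier in free energy (low modes after Grimme, 1 M) above the separated molecules at ωB97M-V/def2-TZVP//B3LYP-D3(BJ)/def2-SVP in the gas phase.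

There remains the starting point of the count. The two partners form a complex, and from it the optimised structures give a 15.0 kcal/mol barrier in electronic energy above the complex of the two partners at ωB97M-V/def2-TZVP//B3LYP-D3(BJ)/def2-SVP in the gas phase. For the same zero the free-energy counterpart is a 20.1 kcal/mol barrier in free energy (harmonic, 1 atm) above the complex of the two partners at ωB97M-V/def2-TZVP//B3LYP-D3(BJ)/def2-SVP in the gas phase.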